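The diazo compound `CN(C)C(=O)[CH:1]=[N+:4]=[N-:9]` has a hydrogen and a dimethylamide group on its carbon end, C1, which is joined through N4 to the terminal nitrogen N9. The alkyne `COC(=O)OC[C:3]#[CH:8]` has a hydrogen on C8, and on C3 a methylene group that carries the methyl carbonate.

Which bonds can form between these two molecules? C1 and N9 must each meet one end of the triple bond, and there are two ways to arrange that. On the substituted carbon at nitrogen path, C1-C8 forms and N9-C3 forms: `CN(C)C(=O)[CH:1]=[N+:4]=[N-:9].COC(=O)OC[C:3]#[CH:8]>>COC(=O)OC[C:3]1=[CH:8][C@@H:1](C(=O)N(C)C)[N:4]=[N:9]1`. On the substituted carbon at carbon path, C1-C3 forms and N9-C8 forms: `CN(C)C(=O)[CH:1]=[N+:4]=[N-:9].COC(=O)OC[C:3]#[CH:8]>>COC(=O)OC[C:3]1=[CH:8][N:9]=[N:4][C@H:1]1C(=O)N(C)C`. On both paths C1-N4 drops to a single bond and C3-C8 drops from a triple to a double bond. The two products differ in what lies next to C1: C8 with its hydrogen in one, C3 with its methylene group in the other. At each transition state the reacting atoms form a ring of five atoms, and the carbonyl group on C1 is s-trans.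

What would one expect from these drawings alone? The forecaster reasoned that the largest lobe of the frontier orbital of the dipole would lie on C1. It reasoned that the carbonate would exert only a mild inductive pull on C3. It expected C8 to have the larger orbital coefficient and the more exposed face. The forecaster argued that C1 should therefore bond to C8 and leave N9 to close onto C3. It thought that sending C1 to C3 would bring both substituents into the same forming bond. It judged that sending C1 to C8 would put them at opposite ends of the forming ring. Both effects were expected to point the same way. The forecaster expected that the substituted carbon at nitrogen path would have the lower barrier. It also guessed a figure for the gap between the two barriers.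

Energies are given in electronic energy at ωB97M-V/def2-TZVP//B3LYP-D3(BJ)/def2-SVP in the gas phase and a barrier is counted from the separated molecules, unless something else is named. Now the two barriers. The blind forecast that the substituted carbon at nitrogen path would have the lower barrier does not hold: the barrier in electronic energy above the separated molecules at ωB97M-V/def2-TZVP//B3LYP-D3(BJ)/def2-SVP in the gas phase on the substituted carbon at carbon path, 15.7 kcal/mol, is lower than that on the substituted carbon at nitrogen path, 17.1 kcal/mol. Then the size of the gap: the blind forecast of 2.5 kcal/mol for the gap by which the substituted carbon at nitrogen path would lie below the other, both barriers taken in electronic energy above the separated molecules at ωB97M-V/def2-TZVP//B3LYP-D3(BJ)/def2-SVP in the gas phase, came out 3.9 kcal/mol too large.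

How do the two paths stand against each other in the calculation? The barrier in electronic energy above the separated molecules at ωB97M-V/def2-TZVP//B3LYP-D3(BJ)/def2-SVP in the gas phase of the substituted carbon at nitrogen path lies 1.4 kcal/mol above that of the substituted carbon at carbon path. The substituted carbon at carbon path is favoured over the substituted carbon at nitrogen path, of the paths computed.

What of the two products? The reaction energy in electronic energy between the separate, relaxed molecules of the two sides at ωB97M-V/def2-TZVP//B3LYP-D3(BJ)/def2-SVP in the gas phase on the substituted carbon at carbon path, -53.6 kcal/mol, and that on the substituted carbon at nitrogen path, -52.9 kcal/mol, are about the same.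

What can be read from the transition states themselves? The bond orders are of Wiberg's kind, in the IAO basis and the charges are IAO charges, at B3LYP-D3(BJ)/def2-SVP. Their position along the path is the place to begin: the transition state is early in both paths. The progress of the forming bonds and the charge on the diazo carbon come next. The two paths are about the same in the mean share of their change in bond order that the two forming bonds have made and the charge on C1, all at the transition state.

How evenly do the two new bonds share the work on each path? The synchronicity at the transition state of the substituted carbon at carbon path, 0.93, is larger than that at the transition state of the substituted carbon at nitrogen path, 0.81. For the pair of bonds on the path with C1 at the substituted carbon, at the transition state of the substituted carbon at carbon path, C1-C3 and N9-C8 are about equally far along.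

How is charge spread over the atoms that were not yet joined in the starting molecules? C8 is the alkyne carbon with the hydrogen on both paths, and C3 is the one with the methylene group. The ring taking shape carries -0.07 e on N9 at the transition state of the substituted carbon at carbon path, -0.07 e on C3 and -0.24 e on C8. Its rival carries -0.09 e on N9 at the transition state of the substituted carbon at nitrogen path, -0.08 e on C3 and -0.22 e on C8.

One further pair of barriers remains, taken with the method that supplied the geometries. The barrier in electronic energy above the separated molecules at B3LYP-D3(BJ)/def2-SVP in the gas phase on the substituted carbon at carbon path, 9.0 kcal/mol, is lower than that on the substituted carbon at nitrogen path, 11.9 kcal/mol.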